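`O=[C:5]1[O:2][C@H:1]2[CH:4]=[CH:6][C@:3]1(C(F)(F)F)[CH:11]=[C:7]2C(F)F`

The bridgehead C3 carries a trifluoromethyl group and is bonded to the carbonyl carbon C5. The other bridgehead, C1, carries one hydrogen and is bonded to the ring oxygen O2. Next to C1 stands C7, which carries a difluoromethyl group and shares a double bond with C11, while C4 and C6 share the second ring double bond. The step is drawn as `O=[C:5]1[O:2][C@H:1]2[CH:4]=[CH:6][C@:3]1(C(F)(F)F)[CH:11]=[C:7]2C(F)F>>O=[C:5]=[O:2].FC(F)[c:7]1[cH:1][cH:4][cH:6][c:3](C(F)(F)F)[cH:11]1`. As drawn, from left to right, this step is a retro-Diels-Alder loss of carbon dioxide from the bicyclic adduct of a 2-pyrone and an alkyne. The bonds C3-C5 and C1-O2 break, and C5 and O2 leave as carbon dioxide. The six carbons C1, C4, C6, C3, C11 and C7 remain as a benzene ring.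

The forecaster reasoned that the trifluoromethyl group on C3 would make C3-C5 reluctant to break. It reasoned that the difluoromethyl group on C7 would disfavour positive character at C1. The forecaster concluded that these two groups would raise the barrier a little over that of an unsubstituted analogue. The forecaster argued that forming the benzene ring and a free carbon dioxide molecule would give the step a large driving force. That driving force should make the reaction exothermic.

How high is the barrier? What follows is electronic energy at ωB97M-V/def2-TZVP on geometries from B3LYP-D3(BJ)/def2-SVP in the gas phase wherever nothing else is named, with each barrier counted from the reactant at its lowest located minimum. The calculation finds a barrier in electronic energy above the reactant at its lowest located minimum at ωB97M-V/def2-TZVP//B3LYP-D3(BJ)/def2-SVP in the gas phase that comes to 20.2 kcal/mol. The blind forecast of 27.0 kcal/mol for the barrier in electronic energy above the reactant at its lowest located minimum at ωB97M-V/def2-TZVP//B3LYP-D3(BJ)/def2-SVP in the gas phase lies 6.8 kcal/mol over the calculated value.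

A second starting point is the minimum at the reactant end of the path. The same saddle point then has a barrier in electronic energy above the minimum at the reactant end of the path at ωB97M-V/def2-TZVP//B3LYP-D3(BJ)/def2-SVP in the gas phase that comes to 19.7 kcal/mol.

The geometries stay the same while the level of theory is varied. The barrier in electronic energy above the reactant at its lowest located minimum in the gas phase, always with the saddle point and the minima on both sides as optimised at B3LYP-D3(BJ)/def2-SVP, comes to 15.1 kcal/mol at B3LYP-D3(BJ)/def2-SVP, 13.8 kcal/mol at B3LYP-D3(BJ)/def2-TZVP, 19.9 kcal/mol at M06-2X/6-311+G(d,p) and 20.2 kcal/mol at ωB97M-V/def2-TZVP. Set against the level of the geometries, going from B3LYP-D3(BJ)/def2-SVP to B3LYP-D3(BJ)/def2-TZVP//B3LYP-D3(BJ)/def2-SVP, in electronic energy in the gas phase, lowers the barrier, counted from the reactant at its lowest located minimum, by 1.3 kcal/mol. In the same comparison, going from B3LYP-D3(BJ)/def2-SVP to M06-2X/6-311+G(d,p)//B3LYP-D3(BJ)/def2-SVP, in electronic energy in the gas phase, raises the barrier, counted from the reactant at its lowest located minimum, by 4.8 kcal/mol.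

The path closes with a -49.4 kcal/mol reaction energy in electronic energy between the minima at the two ends of the path at ωB97M-V/def2-TZVP//B3LYP-D3(BJ)/def2-SVP in the gas phase. The calculation also has a -55.1 kcal/mol reaction energy in electronic energy between the minima at the two ends of the path at B3LYP-D3(BJ)/def2-SVP in the gas phase. The separated products show a -45.7 kcal/mol reaction energy in electronic energy between the separate, relaxed molecules of the two sides at ωB97M-V/def2-TZVP//B3LYP-D3(BJ)/def2-SVP in the gas phase. The blind forecast of -42.0 kcal/mol for the reaction energy in electronic energy between the separate, relaxed molecules of the two sides at ωB97M-V/def2-TZVP//B3LYP-D3(BJ)/def2-SVP in the gas phase lies 3.7 kcal/mol over the calculated value.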